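`C=[C-:6][NH+:4]=[CH2:8].C1[CH2:7][CH2:9]1`

Student: How high is the barrier for this ring-opening addition, and what does each level of theory make of it?

Tutor: Begin with the bonds. C7-C6 forms and C8-C9 forms, while C7-C9 breaks. Read that off the structures. The one partner, `C=[C-:6][NH+:4]=[CH2:8]`, carries a formal negative charge on C6 and a formal positive charge on N4, and N4 is drawn with a double bond to the methylene carbon C8. The other partner, `C1[CH2:7][CH2:9]1`, is a ring of three methylene groups, and C7 and C9 are neighbours in it. C6 takes hold of C7, C8 takes hold of C9, and the ring bond C7-C9 is lost. The third carbon of the small ring still joins C7 and C9, so a ring of six atoms results in `C=[C:6]1[NH:4][CH2:8][CH2:9]C[CH2:7]1`. In it the formal charges are gone, and C8-N4 drops to a single bond.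

All of this happens in the same step, through a saddle point that was located, like the minima on both sides of it, at B3LYP-D3(BJ)/def2-SVP. The other levels are single points on those geometries.

Two questions are open. How high does the saddle point stand above the two molecules? And what does each of the other levels say of that height?

A word on conventions before any energy: what follows is electronic energy at B3LYP-D3(BJ)/def2-SVP in the gas phase wherever nothing else is named, with each barrier counted from the separated molecules.

Now the heights, one level after another: with the saddle point and the minima on both sides kept as optimised at B3LYP-D3(BJ)/def2-SVP, the barrier in electronic energy above the separated molecules in the gas phase comes to 42.0 kcal/mol at B3LYP-D3(BJ)/def2-SVP, 47.8 kcal/mol at B3LYP/def2-SVP, 47.1 kcal/mol at M06-2X/def2-TZVP and 45.9 kcal/mol at ωB97M-V/def2-TZVP.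

Then the shifts against the geometry's own level, in the same order. To start with the same functional minus its correction term, in electronic energy in the gas phase, the change from B3LYP-D3(BJ)/def2-SVP to B3LYP/def2-SVP//B3LYP-D3(BJ)/def2-SVP raises the barrier, counted from the separated molecules, by 5.8 kcal/mol. For the next level, in electronic energy in the gas phase, the change from B3LYP-D3(BJ)/def2-SVP to M06-2X/def2-TZVP//B3LYP-D3(BJ)/def2-SVP raises the barrier, counted from the separated molecules, by 5.1 kcal/mol. And to close the series, in electronic energy in the gas phase, the change from B3LYP-D3(BJ)/def2-SVP to ωB97M-V/def2-TZVP//B3LYP-D3(BJ)/def2-SVP raises the barrier, counted from the separated molecules, by 3.9 kcal/mol.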